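`N[C:8](=[CH2:9])/[CH:4]=[CH:1]\N`

The bonds to make and unmake run between the labelled carbons C1, C4, C8 and C9 of `N[C:8](=[CH2:9])/[CH:4]=[CH:1]\N>>N[C:8]1=[CH:4][C@@H:1](N)[CH2:9]1`. In this step a carbon-carbon bond forms, a carbon-carbon single bond becomes a double bond and two carbon-carbon double bonds become single bonds; the steps of its class, steps that start from one molecule, taken from a public data set and computed anew, all share this pattern of bonds between the same elements. In the steps of one class the same bonds change and the same ones share an atom; the members have at most 10 non-hydrogen atoms. The starting material is an open-chain diene whose four carbons run in the order C1, C4, C8, C9. C9 is a methylene end, double-bonded to C8. C8 carries an amino group and is joined to C4 by a single bond. C4 bears one hydrogen and is double-bonded to C1, which carries the second amino group and one hydrogen. That double bond is drawn with C8 and the amino group of C1 on the same side. The two chain ends, C1 and C9, are the atoms that have to meet: C1-C9 forms as a new carbon-carbon single bond. C8-C9 drops to a single bond, C4-C1 drops to a single bond, and C8-C4 rises to a double bond. At the saddle point the reacting atoms form a ring of four atoms. The product is a cyclobutene: the ring double bond now joins C8, with its amino group, to C4, with its hydrogen, and C1 has become a stereocentre bearing an amino group and a hydrogen, bonded to the new ring methylene C9. On geometries from B3LYP-D3(BJ)/def2-SVP throughout: electronic energies in the gas phase, with barriers from the minimum at the reactant end of the path. The barrier of this step: 56.4 kcal/mol at M06-2X/def2-TZVP; 54.8 kcal/mol at ωB97M-V/def2-TZVP; the move, -1.6 kcal/mol. In its class, 388 steps computed alike, the same change comes to -1.5 kcal/mol in the median and to between -1.9 kcal/mol and -1.1 kcal/mol in eight of ten: this step lies inside that span. Take the barrier at M06-2X/def2-TZVP of a next step computed alike and add the median of its class; the barrier at ωB97M-V/def2-TZVP should lie within 0.4 kcal/mol of that: in the class itself that held for eight of ten or more of the steps. With nothing added this step's barriers at M06-2X/def2-TZVP and at ωB97M-V/def2-TZVP lie 1.6 kcal/mol apart; the class's median added gives a sum of 54.9 kcal/mol, 0.1 kcal/mol away: within the allowance. This step is one of the 388 steps counted.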